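The forecaster had the drawing and nothing else: the structures, the bonds that change, the level and the medium, but no number from any calculation. The drawing was this one: `COC(=O)[C:5](/[CH:1]=[CH:7]/OC(C)=O)=[N+:2]=[N-:3]>>COC(=O)[C:5]1=[CH:1][C@@H:7](OC(C)=O)[N:3]=[N:2]1`.

As drawn, from left to right, this step is a 1,5-electrocyclisation of a vinyldiazo compound to a 3H-pyrazole.

Read the left side as any chemist would. The diazo carbon C5 carries the methyl ester and a vinyl arm. That arm runs from C1 to C7, and C7 holds the acetoxy group. The diazo group runs on from C5 through N2 to N3, the outer nitrogen. The product on the right is a ring of five atoms with a nitrogen-nitrogen double bond in it. C7-N3 forms between the far end of the vinyl arm and the outer nitrogen. C1-C5 rises to a double bond, and C7-C1 and C5-N2 each drop to a single bond.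

All of that can be read off the page. The rest had to be reasoned out. Three costs should stand in the way of the ring closure. The forecaster reasoned that the ester on C5 would draw electron density off the diazo carbon and steady the reactant. The forecaster mistook N3 for the nucleophilic end, which in a diazo compound is the carbon, and expected the ester's pull to make N3 weaker in that role and to raise the barrier. Still taking N3 as the nucleophile, it thought the acetoxy group would push electron density toward C7 and make that carbon a poorer acceptor for the nitrogen, which is probably mistaken too, as that group's π donation enriches C1 rather than C7. The forecaster assumed as well that the diazo and vinyl groups would have to line up in a planar s-cis arrangement at some cost. In the forecaster's view these three costs would combine into one barrier height.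

The saddle point came next. The forecaster pictured the diazo end bending round toward C7. It thought that carbon would have to rehybridise as well. The forecaster reasoned that these two demands would put the transition state roughly midway along the path. The forecaster concluded that the transition state would be central. It inferred one definite distance for C7-N3 at that point.

That was all the drawing could offer, and the calculation takes over here. What follows is free energy (low modes after Grimme, 1 M) at ωB97M-V/def2-TZVP on geometries from B3LYP-D3(BJ)/def2-SVP in the gas phase wherever nothing else is named, with each barrier counted from the minimum at the reactant end of the path.

Where do the open diazo compound and the ring stand against each other? The calculation arrives at a -0.6 kcal/mol reaction energy in free energy (low modes after Grimme, 1 M) between the minima at the two ends of the path at ωB97M-V/def2-TZVP//B3LYP-D3(BJ)/def2-SVP in the gas phase. Between those two ends, the path has a single stage.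

How high is the climb from the open compound to the saddle point? With the saddle point and the minima on both sides kept as optimised at B3LYP-D3(BJ)/def2-SVP, the barrier in free energy (low modes after Grimme, 1 M) above the minimum at the reactant end of the path in the gas phase comes to 28.8 kcal/mol at B3LYP-D3(BJ)/def2-SVP, 28.5 kcal/mol at B3LYP-D3(BJ)/def2-TZVP, 29.0 kcal/mol at PBE0-D3(BJ)/def2-SVP, 28.0 kcal/mol at PBE0-D3(BJ)/def2-TZVP and 28.7 kcal/mol at ωB97M-V/def2-TZVP. The blind forecast of 22.0 kcal/mol for the barrier in free energy (low modes after Grimme, 1 M) above the minimum at the reactant end of the path at ωB97M-V/def2-TZVP//B3LYP-D3(BJ)/def2-SVP in the gas phase was 6.7 kcal/mol too low.

On the surroundings, going from the gas phase to a conductor-like polarizable continuum model of acetonitrile at B3LYP-D3(BJ)/def2-SVP, in electronic energy, moves the barrier, counted from the minimum at the reactant end of the path, by 0.8 kcal/mol, which counts as about the same. A second treatment of the same surroundings gives a further figure: going from the gas phase to the SMD (solvation model based on density) continuum model of acetonitrile at B3LYP-D3(BJ)/def2-SVP, in electronic energy, lowers the barrier, counted from the minimum at the reactant end of the path, by 1.6 kcal/mol. The other medium tried comes out like this: going from the gas phase to a conductor-like polarizable continuum model of toluene at B3LYP-D3(BJ)/def2-SVP, in electronic energy, moves the barrier, counted from the minimum at the reactant end of the path, by 0.4 kcal/mol, which counts as about the same. Its second treatment closes the matter of the surroundings: going from the gas phase to the SMD (solvation model based on density) continuum model of toluene at B3LYP-D3(BJ)/def2-SVP, in electronic energy, moves the barrier, counted from the minimum at the reactant end of the path, by 0.9 kcal/mol, which counts as about the same.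

Now the geometry, and the one distance that matters most to a chemist looking at this ring. The finished product has C7-N3 at 1.48 Å at the product end of the path. Back at the saddle point, the same pair of atoms shows C7-N3 at 2.14 Å at the transition state. The forecast of 2.15 Å for C7-N3 was 0.01 Å too long, which counts as a hit.

Distance is one measure of a bond, and the electrons shared in it are another. By bond order is meant the Wiberg bond order in the IAO basis, by charge the IAO charge, at B3LYP-D3(BJ)/def2-SVP. The new bond stands with a C7-N3 bond order of 0.43 at the transition state, and C7-N3 has covered 41% of the way to its product bond order. Elsewhere in the ring, the saddle point has a C1-C5 bond order of 1.44, a C7-C1 bond order of 1.35 and an N2-N3 bond order of 2.12. The blind forecast that the transition state would be central holds: this is a central transition state.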